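As drawn, `[CH2-:7][N+:4]#[C:2]c1ccccc1` has a phenyl group on C2 and a bare methylene end at C7. Its partner, the alkyne `[CH:5]#[C:6]c1ccc(F)cc1`, has a hydrogen on C5 and a 4-fluorophenyl group on C6. In the alkyne `[CH:5]#[C:6]c1ccccn1` a 2-pyridyl group takes that place on C6, and nothing else in the pair differs. The reaction as drawn is `c1ccc([C:2]#[N+:4][CH2-:7])cc1.Fc1ccc([C:6]#[CH:5])cc1>>Fc1ccc([C:6]2=[CH:5][C:2](c3ccccc3)=[N:4][CH2:7]2)cc1`. C2-C5 forms and C7-C6 forms. The product `Fc1ccc([C:6]2=[CH:5][C:2](c3ccccc3)=[N:4][CH2:7]2)cc1` has a five-membered ring. The varied group stands on C6, an atom that gains a bond.

The forecaster pictured the first partner as a strongly nucleophilic dipole whose filled orbital would meet the empty orbital of the alkyne. It reasoned that an aryl group better at taking up negative charge at C6 would give a lower barrier. It thought the ring nitrogen of the 2-pyridyl group would pull on the alkyne more strongly than the fluorine of the 4-fluorophenyl group. The forecaster expected the 2-pyridyl member to have the lower barrier, and it guessed how wide the gap would be.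

The level is ωB97M-V/def2-TZVP//B3LYP-D3(BJ)/def2-SVP in the gas phase and the energies are given in electronic energy, unless something else is named; a barrier is counted from the separated molecules. The blind forecast that the 2-pyridyl member would have the lower barrier holds: the barrier in electronic energy above the separated molecules at ωB97M-V/def2-TZVP//B3LYP-D3(BJ)/def2-SVP in the gas phase for the 2-pyridyl member, 6.1 kcal/mol, is lower than that for the 4-fluorophenyl member, 8.6 kcal/mol. Now the gap between the pair: the barrier in electronic energy above the separated molecules at ωB97M-V/def2-TZVP//B3LYP-D3(BJ)/def2-SVP in the gas phase of the 2-pyridyl member lies 2.5 kcal/mol below that of the 4-fluorophenyl member. The blind forecast of 2.0 kcal/mol for the gap by which the 2-pyridyl member would lie below the other, both barriers taken in electronic energy above the separated molecules at ωB97M-V/def2-TZVP//B3LYP-D3(BJ)/def2-SVP in the gas phase, came out 0.5 kcal/mol too small, which counts as a hit.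

Next come the transition states, and by bond order is meant the Wiberg bond order in the IAO basis, at B3LYP-D3(BJ)/def2-SVP. The varied group stands on C6. The bond to ask about now is C7-C6, which joins that carbon to the methylene end, and its partner bond C2-C5 comes with it. C7-C6 at the transition state of the 2-pyridyl member, 2.65 Å, is longer than C2-C5, 2.35 Å. Turning to the 4-fluorophenyl member, C2-C5 at the transition state of the 4-fluorophenyl member, 2.34 Å, is shorter than C7-C6, 2.64 Å. Reading the two structures side by side, the two members are about the same in the C2-C5 distance, the C7-C6 distance, the share of its change in bond order that C2-C5 has made and the share of its change in bond order that C7-C6 has made, all at the transition state. As for the position along the path, the transition state is early in both members.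

Each member ends at its ring product. The reaction energy in electronic energy between the separate, relaxed molecules of the two sides at ωB97M-V/def2-TZVP//B3LYP-D3(BJ)/def2-SVP in the gas phase for the 4-fluorophenyl member, -96.8 kcal/mol, is higher than that for the 2-pyridyl member, -100.2 kcal/mol.

For a reader who wants the pair of barriers at the level of the geometries, the barrier in electronic energy above the separated molecules at B3LYP-D3(BJ)/def2-SVP in the gas phase for the 2-pyridyl member, 2.1 kcal/mol, is lower than that for the 4-fluorophenyl member, 4.9 kcal/mol.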